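`c1coc([C:4]#[C:3][CH2:1][B:8]2OCCO2)c1.C[CH:5]=[O:7]`

Three bonds are at issue, C4-C5, B8-O7 and C1-B8, in the step drawn as `c1coc([C:4]#[C:3][CH2:1][B:8]2OCCO2)c1.C[CH:5]=[O:7]>>C[C@@H:5]([C:4](c1ccco1)=[C:3]=[CH2:1])[O:7][B:8]1OCCO1`. As drawn, from left to right, this step is a propargylboration of an aldehyde, in which the far end of the triple bond takes the carbonyl carbon over a ring of six. Two molecules stand on the left. The first, `[C:3](#[C:4]c1ccco1)[CH2:1][B:8]1OCCO1`, has a triple bond between C4 and C3, and a furan ring sits on C4. C1 is a methylene group that links C3 to B8, and B8 belongs to a five-membered ring of boron, two oxygen atoms and two carbon atoms. Counted from B8, C4 is the far end of the triple bond. The second molecule, `C[CH:5]=[O:7]`, is acetaldehyde, with C5 as its carbonyl carbon, bearing a methyl group, and O7 as its carbonyl oxygen. One molecule stands on the right, `[CH2:1]=[C:3]=[C:4](c1ccco1)[C@H:5](C)[O:7][B:8]1OCCO1`, an allene whose three carbon atoms are C3 at the centre, C1 as the methylene end and C4 as the end that bears the furan ring. C4-C5 is a new bond, which links the allene to the former carbonyl carbon. B8-O7 is the other new bond, and C1-B8 is lost, so the boron atom is bound to O7 in the product and to no carbon atom. O7-C5 drops to a single bond. C3-C1 rises to a double bond, and C4-C3, triple on the left, is a double bond on the right. The ring named in the class is made up of C1, C3, C4, C5, O7 and B8. C5 is a stereocentre in the product, drawn in a single configuration, whereas the aldehyde carbon on the left is none. A reaction energy here is the product side's energy less the reactant side's, taken between the separate, relaxed molecules of the two sides; in this class two molecules become one; the geometries, the harmonic frequencies and the energies all come from one level, B3LYP-D3(BJ)/def2-SVP in the gas phase. The electronic reaction energy of this step, -44.0 kcal/mol, becomes -40.4 kcal/mol with zero-point energy: the correction amounts to +3.6 kcal/mol. Every vibration keeps some energy even at absolute zero, its zero-point energy, and the correction is the change of that energy; one molecule made from two has more vibrations than the two had together. For the 30,156 computed steps of whatever class in which two molecules become one, the largest with 28 non-hydrogen atoms, the corrections have +4.5 kcal/mol as their median, and four in five of them lie from +3.4 kcal/mol to +5.6 kcal/mol; without a class to go by, the rule by the count of molecules gives the estimate: the electronic reaction energy plus 4.5 kcal/mol, with a margin of 1.1 kcal/mol. That count is mostly of cycloadditions, though, and a whole class of any kind can lie outside its margin. Narrowed to this class (48 counted steps) the median correction is +3.8 kcal/mol and four in five fall between +3.1 kcal/mol and +4.3 kcal/mol; the step told here stands inside that range. On a further step of the class the estimate of the reaction energy with zero-point energy is its electronic reaction energy plus 3.8 kcal/mol, with a margin of 0.7 kcal/mol, that range's farthest reach from its median, which covers at least four in five of the counted steps; what the margin covers is the correction's spread, not the error of a reaction energy. On this step the rule by the count of molecules gives -39.5 kcal/mol against -40.4 kcal/mol computed: 0.9 kcal/mol apart, inside the count's margin of 1.1 kcal/mol. By the class's rule the estimate is -44.0 kcal/mol plus 3.8 kcal/mol, or -40.2 kcal/mol: a gap of 0.2 kcal/mol to the computed -40.4 kcal/mol, inside that rule's margin of 0.7 kcal/mol; on this step the class's rule is the closer of the two.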